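The ring of `CCOC(=O)c1ccc([C:4]2=[CH:9][C:7](=[O:8])[C:6](=[O:1])[O:2]2)cc1` has five atoms: O2, C4, C9, C7 and C6. C4 stands next to the ring oxygen O2 and carries a benzene ring, and that benzene ring holds an ethyl ester group at the position opposite. C9 bears one hydrogen and is drawn double to C4. C7 and C6 are neighbouring carbonyl carbons, with O8 on C7 and O1 on C6, and C6 is also bonded to O2.

The step as drawn is `CCOC(=O)c1ccc([C:4]2=[CH:9][C:7](=[O:8])[C:6](=[O:1])[O:2]2)cc1>>CCOC(=O)c1ccc([C:4]([CH:9]=[C:7]=[O:8])=[O:2])cc1.[C-:6]#[O+:1]`. As drawn, from left to right, this step is a loss of carbon monoxide from a furan-2,3-dione to an alpha-oxoketene.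

Which bonds must change? O2-C6 breaks and C6-C7 breaks, so C6 leaves the ring and departs with O1 as `[C-]#[O+]`. What remains is the open chain of `CCOC(=O)c1ccc([C:4](=[O:2])[CH:9]=[C:7]=[O:8])cc1`. In that chain, O2-C4 rises to a double bond, C9-C4 drops to a single bond, and C7-C9 rises to a double bond.

How high is the saddle point of this step, and where do the two products lie? The saddle point and the minima on both sides were optimised at B3LYP-D3(BJ)/def2-SVP, and every other level here is a single point on those geometries. The level is B3LYP-D3(BJ)/def2-SVP in the gas phase and the energies are given in electronic energy, unless something else is named; a barrier is counted from the reactant at its lowest located minimum. For this step the calculation gives a 28.4 kcal/mol barrier in electronic energy above the reactant at its lowest located minimum at B3LYP-D3(BJ)/def2-SVP in the gas phase. The two sides are separated by a reaction energy of 22.3 kcal/mol in electronic energy between the separate, relaxed molecules of the two sides at B3LYP-D3(BJ)/def2-SVP in the gas phase.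

What becomes of these numbers if the basis set stays and another functional takes over? PBE0-D3(BJ)/def2-SVP is such a case. On the same geometries it yields a 34.7 kcal/mol barrier in electronic energy above the reactant at its lowest located minimum at PBE0-D3(BJ)/def2-SVP//B3LYP-D3(BJ)/def2-SVP in the gas phase. For the two sides it yields a reaction energy of 30.1 kcal/mol in electronic energy between the separate, relaxed molecules of the two sides at PBE0-D3(BJ)/def2-SVP//B3LYP-D3(BJ)/def2-SVP in the gas phase. Going from B3LYP-D3(BJ)/def2-SVP to PBE0-D3(BJ)/def2-SVP//B3LYP-D3(BJ)/def2-SVP, in electronic energy in the gas phase, raises the barrier, counted from the reactant at its lowest located minimum, by 6.3 kcal/mol.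

And a third functional on that same basis set? ωB97X-D/def2-SVP is the next single point. It returns a 33.0 kcal/mol barrier in electronic energy above the reactant at its lowest located minimum at ωB97X-D/def2-SVP//B3LYP-D3(BJ)/def2-SVP in the gas phase. Its counterpart for the two sides is a reaction energy of 22.4 kcal/mol in electronic energy between the separate, relaxed molecules of the two sides at ωB97X-D/def2-SVP//B3LYP-D3(BJ)/def2-SVP in the gas phase. Going from B3LYP-D3(BJ)/def2-SVP to ωB97X-D/def2-SVP//B3LYP-D3(BJ)/def2-SVP, in electronic energy in the gas phase, raises the barrier, counted from the reactant at its lowest located minimum, by 4.6 kcal/mol.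

What remains is the question of the basis set, with this third functional kept. In ωB97X-D/6-311+G(d,p), the same functional stands on another basis set. On the same geometries it comes to a 29.3 kcal/mol barrier in electronic energy above the reactant at its lowest located minimum at ωB97X-D/6-311+G(d,p)//B3LYP-D3(BJ)/def2-SVP in the gas phase. Beside it stands a reaction energy of 15.9 kcal/mol in electronic energy between the separate, relaxed molecules of the two sides at ωB97X-D/6-311+G(d,p)//B3LYP-D3(BJ)/def2-SVP in the gas phase. Going from B3LYP-D3(BJ)/def2-SVP to ωB97X-D/6-311+G(d,p)//B3LYP-D3(BJ)/def2-SVP, in electronic energy in the gas phase, moves the barrier, counted from the reactant at its lowest located minimum, by 0.9 kcal/mol, which counts as about the same.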